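What sits at the reacting atoms? In `C1CC[S:2]C1`, S2 stands in a saturated five-membered ring, bonded to two methylene groups. In `N#Cc1cccc([C:9](=[O:1])[O:5][OH:4])c1`, a benzene ring carries the peracid group: C9 bears the doubly bonded O1 and the chain of O5, O4 and H4. A cyano group stands meta to C9 on the same ring.

What changes in the drawing? The whole step is `C1CC[S:2]C1.N#Cc1cccc([C:9](=[O:1])[O:5][OH:4])c1>>C1CC[S:2](=[O:4])C1.N#Cc1cccc([C:9]([OH:1])=[O:5])c1`. The step drawn here, read from left to right, is an oxidation of a sulfide or thiophene at sulfur by a peracid. Two bonds form, S2-O4 and H4-O1, and two break, O4-H4 and O4-O5. In the drawing, C9-O1 drops to a single bond and O5-C9 rises to a double bond.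

How high should the climb be, and how far down should the step go? The forecaster pictured S2 attacking O4 along the axis of O4-O5 with H4 passing to O1 in the same motion. The forecaster reasoned that the cyano group should lower the barrier by making the peracid a stronger oxidant. The forecaster thought that a cyclic sulfide with exposed lone pairs should be a good donor. The forecaster expected the internal proton relay to do all the work with no solvent to assist. The forecaster reasoned that exchanging a weak oxygen-oxygen bond for a strong sulfur-oxygen bond should make the step exothermic.

What does the calculation say about the climb? Barriers are counted from the separated molecules; unless something else is named they are given in electronic energy, in the gas phase, at ωB97M-V/def2-TZVP//B3LYP-D3(BJ)/def2-SVP. The calculation gives the saddle point a barrier of 10.5 kcal/mol in electronic energy above the separated molecules at ωB97M-V/def2-TZVP//B3LYP-D3(BJ)/def2-SVP in the gas phase. The blind forecast of 13.0 kcal/mol for the barrier in electronic energy above the separated molecules at ωB97M-V/def2-TZVP//B3LYP-D3(BJ)/def2-SVP in the gas phase came out 2.5 kcal/mol too high.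

What happens when the kind of energy changes? Next comes a barrier of 10.3 kcal/mol in electronic energy with zero-point energy above the separated molecules at ωB97M-V/def2-TZVP//B3LYP-D3(BJ)/def2-SVP in the gas phase. Enthalpy gives a barrier of 10.4 kcal/mol in enthalpy above the separated molecules at ωB97M-V/def2-TZVP//B3LYP-D3(BJ)/def2-SVP in the gas phase. The harmonic treatment of free energy yields a barrier of 20.6 kcal/mol in free energy (harmonic, 1 atm) above the separated molecules at ωB97M-V/def2-TZVP//B3LYP-D3(BJ)/def2-SVP in the gas phase. The low modes after Grimme give a barrier of 22.6 kcal/mol in free energy (low modes after Grimme, 1 atm) above the separated molecules at ωB97M-V/def2-TZVP//B3LYP-D3(BJ)/def2-SVP in the gas phase. The standard state of a free energy for dissolved molecules is the fixed reference concentration, on the molar scale, at which each species is counted. The harmonic treatment at that state yields a barrier of 18.7 kcal/mol in free energy (harmonic, 1 M) above the separated molecules at ωB97M-V/def2-TZVP//B3LYP-D3(BJ)/def2-SVP in the gas phase. Its counterpart with the low modes after Grimme is a barrier of 20.7 kcal/mol in free energy (low modes after Grimme, 1 M) above the separated molecules at ωB97M-V/def2-TZVP//B3LYP-D3(BJ)/def2-SVP in the gas phase.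

From where is the climb counted? The two partners also form a complex, a minimum at the reactant end of the path. From that complex the calculation finds a barrier of 17.3 kcal/mol in electronic energy above the complex of the two partners at ωB97M-V/def2-TZVP//B3LYP-D3(BJ)/def2-SVP in the gas phase. The same zero carries a barrier of 16.4 kcal/mol in free energy (low modes after Grimme, 1 M) above the complex of the two partners at ωB97M-V/def2-TZVP//B3LYP-D3(BJ)/def2-SVP in the gas phase.

Where does the step lead? The two sides have a reaction energy in electronic energy between the separate, relaxed molecules of the two sides at ωB97M-V/def2-TZVP//B3LYP-D3(BJ)/def2-SVP in the gas phase that comes to -45.1 kcal/mol. The blind forecast of -60.0 kcal/mol for the reaction energy in electronic energy between the separate, relaxed molecules of the two sides at ωB97M-V/def2-TZVP//B3LYP-D3(BJ)/def2-SVP in the gas phase came out 14.9 kcal/mol too low. The path has a reaction energy in electronic energy between the minima at the two ends of the path at ωB97M-V/def2-TZVP//B3LYP-D3(BJ)/def2-SVP in the gas phase that comes to -54.7 kcal/mol. It also has a reaction energy in electronic energy between the minima at the two ends of the path at B3LYP-D3(BJ)/def2-SVP in the gas phase that comes to -43.5 kcal/mol.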